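The bonds to be made and broken stand in this reaction: `C[S@:9](=[O:6])[CH2:3]/[CH:7]=[CH:4]/c1ccco1>>C[S:9][O:6][C@H:4](c1ccco1)[CH:7]=[CH2:3]`. The bond C4-O6 forms, and the bond C3-S9 breaks.

The step drawn here, read from left to right, is a [2,3]-sigmatropic rearrangement of an allylic sulfoxide or selenoxide (the Mislow-Evans type).

What is the starting molecule? The sulfur S9 carries a methyl group, the oxygen O6 and the methylene carbon C3, and it is drawn as a stereocentre with one defined configuration. From C3 the chain runs on to C7, and a double bond, drawn trans, joins C7 to C4. Each of C7 and C4 bears one hydrogen. C4 also bears a furan ring, attached through the ring carbon next to the ring oxygen.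

Which other bonds change? Three bonds change their order. C7-C3 rises to a double bond. C4-C7 drops to a single bond. S9-O6 drops to a single bond.

Which atoms take part? The reacting atoms are C3, C7, C4, O6 and S9, and at the transition state they form a ring of five atoms. No bond of the methyl group or of the furan ring changes.

What is new in the product? It is an isomer of the reactant, a sulfenate ester: no atom enters or leaves. O6 now links S9 to C4, and S9 holds only O6 and its methyl group. C4 bears O6, the furan ring, a hydrogen and C7, and it is drawn as a stereocentre, while S9 is drawn as none. The chain ends in a methylene group at C3, doubly bonded to C7.

B3LYP-D3(BJ)/def2-SVP, gas phase, for energies, geometries and harmonic frequencies alike; in this class one molecule passes through the saddle point, and both barriers count from the reactant at its lowest located minimum.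

Added here is the change in zero-point energy, the energy that a molecule's vibrations keep even at absolute zero.

A correction of -1.0 kcal/mol leads from 12.6 kcal/mol in electronic energy to 11.6 kcal/mol with zero-point energy.

114 reactions counted for the class: a median correction of -0.7 kcal/mol, four in five between -1.0 kcal/mol and -0.5 kcal/mol.

What to try on a further reaction of the class: take off 0.7 kcal/mol, allow a margin of 0.3 kcal/mol; at least four cases in five stayed inside that.

For this reaction the median correction gives 11.9 kcal/mol, the computed barrier 11.6 kcal/mol: a gap of 0.3 kcal/mol, inside the margin.

How often such an estimate holds was counted on some computed cases of the class; for further cases it may hold less often.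

This step's electronic barrier is better taken from ωB97M-V/def2-TZVP, which on the same geometries gives 25.8 kcal/mol.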